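`C[N:3]=[N+:2]=[N-:8].C[C:5](C)=[CH:4]C=O`

The reacting atoms close a ring of five: N3, N2 and N8 of the azide `C[N:3]=[N+:2]=[N-:8]` and the two alkene carbons C4 and C5 of the enal `C[C:5](C)=[CH:4]C=O`. In the azide, N3 carries the methyl group, N2 is the central nitrogen with the formal positive charge, and N8 is the terminal nitrogen with the formal negative charge. In the enal, C5 bears two methyl groups and C4 bears a hydrogen and the aldehyde group. The product `C[N:3]1[N:2]=[N:8][C@H:4](C=O)[C:5]1(C)C` is a five-membered heterocycle in which the three nitrogens stay in a row and the two carbons complete the cycle.

Two bonds form. N3-C5 forms between the methylated nitrogen and the dimethyl-substituted carbon. N8-C4 forms between the terminal nitrogen and the carbon next to the aldehyde group. Inside the ring, N3-N2 drops to a single bond and C5-C4 drops to a single bond. N2 and N8 are drawn with a double bond on either side of the arrow. The whole reaction reads `C[N:3]=[N+:2]=[N-:8].C[C:5](C)=[CH:4]C=O>>C[N:3]1[N:2]=[N:8][C@H:4](C=O)[C:5]1(C)C`, and in the transition state the aldehyde carbonyl group is s-cis to the reacting C5-C4 double bond.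

The drawn structures leave several things open. How do the two new bonds stand at the reactant end of the path, and how at the product end? Where between these ends does the transition state lie? Do the bond changes come in one stage or in two? How high is the barrier?

Two conventions are needed for the answers. For the bonds, bond orders are Wiberg bond orders in the IAO basis and charges are IAO charges. For the energies, what follows is electronic energy at B3LYP-D3(BJ)/def2-SVP in the gas phase wherever nothing else is named, with each barrier counted from the complex of the two partners.

At the reactant end, the things to look at are the two gaps between nitrogen and carbon that the ring has yet to close. 3% into the stretch of the path in which the bonds change, the electronic energy at B3LYP-D3(BJ)/def2-SVP in the gas phase stands at 10.1 kcal/mol above the complex of the two partners; N3-C5 is 2.46 Å long (bond order 0.07), N8-C4 is 2.67 Å long (0.04).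

The next thing to look for is the place of the saddle point on this stretch. According to the calculation, the transition state comes at 44% of the stretch of the path in which the bonds change. Judged by how far the bond changes have come, the transition state is early.

How is the change of each new bond placed on the stretch? For the bond at the dimethyl-substituted carbon, N3-C5 reaches half of its change at 51% of the stretch of the path in which the bonds change. For the bond at the carbon next to the aldehyde group, N8-C4 reaches half of its change at 58% of that stretch. As to the number of stages, along the path the bonds change in one stage.

The height of the saddle point is the remaining quantity on the way up. The computed path has a 19.5 kcal/mol barrier in electronic energy above the complex of the two partners at B3LYP-D3(BJ)/def2-SVP in the gas phase. A single-point energy on the same geometries gives a 23.1 kcal/mol barrier in electronic energy above the complex of the two partners at ωB97M-V/def2-TZVP//B3LYP-D3(BJ)/def2-SVP in the gas phase.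

Beyond the saddle point, the same two contacts are to be read again at the product end, where the ring is drawn closed. 97% into the stretch of the path in which the bonds change, the electronic energy at B3LYP-D3(BJ)/def2-SVP in the gas phase stands at 7.9 kcal/mol below the complex of the two partners; N3-C5 is 1.53 Å long (bond order 0.90), N8-C4 is 1.61 Å long (0.90).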